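Look at this step with me: `COC(=O)c1ccc([C:1]2=[C:6](C)[CH2:3]O[CH2:8]2)cc1>>COC(=O)c1ccc(-[c:1]2[c:6](C)[cH:3]o[cH:8]2)cc1.[H][H]`. The forecaster pictured a ring on its way to a furan, with H3 and H8 leaving in one event. What do you have on the page? The ring holds five atoms: C1, C6, C3, the oxygen and C8. C1 carries the aryl group with its ester, C6 carries the methyl group, and C3 and C8 are the two saturated carbons on either side of the oxygen. The step drawn here, read from left to right, is a loss of dihydrogen from a five-membered ring (a 1,4-elimination across the ring). Which bonds change? H3-C3 and C8-H8 break, and H3-H8 forms. In the drawn product, C3-C6 and C1-C8 are the double bonds, and C6-C1 is a single bond.

How high should the climb be? The forecaster reasoned that both carbon-hydrogen bonds would have to be largely broken at the top. It expected the new link between the hydrogens to be only partly formed there. The forecaster argued that the two hydrogens would have to approach each other across the ring. It expected the carbon framework to suffer from that approach. The forecaster judged that the aryl group on C1 and the methyl group on C6 would mainly help the developing furan. It thought the ester too remote to matter. From all this the forecaster inferred a figure for the barrier.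

And what should the saddle point look like? The forecaster expected the two carbon-hydrogen bonds to be stretched to the same degree. It pictured the new bond as still longer than in free dihydrogen. The forecaster reasoned that bond breaking and bond making would be comparably advanced. It concluded that the transition state would be central.

Now you can turn to the calculation, and first you need its convention. The level is M06-2X/def2-TZVP//B3LYP-D3(BJ)/def2-SVP in the gas phase and the energies are given in electronic energy, unless something else is named; a barrier is counted from the minimum at the reactant end of the path. How high is the top, then? The calculation gives a barrier in electronic energy above the minimum at the reactant end of the path at M06-2X/def2-TZVP//B3LYP-D3(BJ)/def2-SVP in the gas phase that comes to 55.6 kcal/mol. The blind forecast of 56.0 kcal/mol for the barrier in electronic energy above the minimum at the reactant end of the path at M06-2X/def2-TZVP//B3LYP-D3(BJ)/def2-SVP in the gas phase came out 0.4 kcal/mol too high, which counts as a hit. What about the two ends of the path? The step carries a 13.8 kcal/mol reaction energy in electronic energy between the minima at the two ends of the path at M06-2X/def2-TZVP//B3LYP-D3(BJ)/def2-SVP in the gas phase.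

Next, the geometry, beginning with the new bond. The product end has H3-H8 measuring 0.76 Å at the product end of the path, and the optimised saddle point has H3-H8 measuring 1.05 Å at the transition state. The forecast of 1.00 Å for H3-H8 came out 0.05 Å too short, which counts as a hit. Now go to the bonds that are being lost. On the first of them you start from H3-C3 measuring 1.11 Å at the reactant end of the path and arrive at H3-C3 measuring 1.52 Å at the transition state. The forecast of 1.50 Å for H3-C3 came out 0.02 Å too short, which counts as a hit. And on the other side of the oxygen? There you read C8-H8 measuring 1.11 Å at the reactant end of the path and then C8-H8 measuring 1.50 Å at the transition state.

What motion carries the molecule over the top? The saddle point has a single imaginary frequency of 1575i cm-1. Of the stretching of the three forming and breaking bonds in the imaginary mode, H3-H8 makes up 52%. Of the stretching of the three forming and breaking bonds in the imaginary mode, H3-C3 makes up 24%. Of the stretching of the three forming and breaking bonds in the imaginary mode, C8-H8 makes up 24%. The path runs in one stage.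

For the electronic picture you need one more definition. By bond order is meant the Wiberg bond order in the IAO basis, by charge the IAO charge, at B3LYP-D3(BJ)/def2-SVP. Take the charges on the departing hydrogens. The path starts with 0.12 e on H3 at the reactant end of the path and reaches 0.00 e on H3 at the transition state. Its partner starts with 0.11 e on H8 at the reactant end of the path and reaches 0.00 e on H8 at the transition state. What of the carbons they leave? You find -0.03 e on C3 at the reactant end of the path and then 0.01 e on C3 at the transition state. The other carbon shows -0.03 e on C8 at the reactant end of the path and then 0.01 e on C8 at the transition state.

Look inside the ring next. At the saddle point you have C3-C6 with a bond order of 1.23, C1-C8 with a bond order of 1.20 and C6-C1 with a bond order of 1.51. And the three bonds that form and break? The same structure has H3-H8 with a bond order of 0.43. The bond order of H3-C3 at the transition state, 0.45, and that of C8-H8, 0.46, are about the same.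

So how far has each of them come? H3-H8 stands at 43% of its change in bond order at the transition state. H3-C3 stands at 52% of its change in bond order. C8-H8 stands at 50% of its change in bond order. On average the three forming and breaking bonds stand at 48% of their change in bond order. At the transition state, H3-C3 and C8-H8 are about equally far along, and along the path H3-C3 and C8-H8 change together. The calculation also assigns a synchronicity of 0.94 at the transition state. The blind forecast that the transition state would be central holds: the transition state is central.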